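You asked: how high is the barrier of this step, and what does that number mean?

Start with what the drawing shows: `CCC(=O)/[CH:6]=[CH:3]/[CH2:4][O:9][C:2](C(Cl)(Cl)Cl)=[NH:1]>>CCC(=O)[C@@H:6]([CH:3]=[CH2:4])[NH:1][C:2](C(Cl)(Cl)Cl)=[O:9]`. On the left, C2 carries the trichloromethyl group, with a double bond to N1 and a single bond to O9. O9 is bonded to the methylene carbon C4, C4 is bonded to C3, and C3 has a double bond to C6. C6 carries a carbonyl group with an ethyl chain. Comparing the two sides, N1-C6 forms and O9-C4 breaks. In the same step, C2-O9 rises to a double bond, N1-C2 drops to a single bond, C4-C3 rises to a double bond, and C3-C6 drops to a single bond.

The step drawn here, read from left to right, is a [3,3]-sigmatropic rearrangement of an allylic imidate to an amide (the Overman type).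

At the saddle point the reacting atoms form a ring of six atoms in a chair, lying roughly as in the chair form of cyclohexane. The shape is s-trans, with the oxygen of the carbonyl group on C6 on the side of its bond to C6 away from the double bond C3-C6.

Now picture a blind forecast, made from the structures with no calculation in hand. The forecaster reasoned that the carbonyl group would lower the electron density at C6 and raise the cost of bending the alkene out of plane. It expected the barrier to sit above that of an allylic imidate with no such substituents. The forecaster mistakenly thought that the trichloromethyl group would make the new carbon-oxygen double bond especially stable; that stability comes from amide resonance, not from this electron-withdrawing group. It expected the step to run downhill. It reasoned that the lost conjugation between alkene and carbonyl group would take back part of that gain.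

One saddle point can be quoted as several numbers, all of them correct, and each comes with its own convention. Here the level is ωB97M-V/def2-TZVP//B3LYP-D3(BJ)/def2-SVP in the gas phase, energies are told in electronic energy and a barrier is measured from the reactant at its lowest located minimum, save where something else is named. The calculation gives a barrier of 38.0 kcal/mol at ωB97M-V/def2-TZVP//B3LYP-D3(BJ)/def2-SVP in the gas phase, in electronic energy, above the reactant at its lowest located minimum. The blind forecast of 29.0 kcal/mol for the barrier in electronic energy above the reactant at its lowest located minimum at ωB97M-V/def2-TZVP//B3LYP-D3(BJ)/def2-SVP in the gas phase was 9.0 kcal/mol too low.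

Now keep the structures and change only the method. Level after level on the same structures (the saddle point and the minima on both sides, from B3LYP-D3(BJ)/def2-SVP), the barrier in electronic energy above the reactant at its lowest located minimum in the gas phase reads 32.4 kcal/mol at B3LYP-D3(BJ)/def2-SVP, 31.3 kcal/mol at B3LYP-D3(BJ)/def2-TZVP, 40.3 kcal/mol at M06-2X/6-31G(d), 36.6 kcal/mol at PBE0-D3(BJ)/def2-SVP and 38.0 kcal/mol at ωB97M-V/def2-TZVP. The same structures also let us read a shift from one level to another. Set against B3LYP-D3(BJ)/def2-SVP, M06-2X/6-31G(d)//B3LYP-D3(BJ)/def2-SVP raises the barrier, counted from the reactant at its lowest located minimum, by 7.9 kcal/mol; both barriers are in electronic energy in the gas phase. Next in line, set against B3LYP-D3(BJ)/def2-SVP, PBE0-D3(BJ)/def2-SVP//B3LYP-D3(BJ)/def2-SVP raises the barrier, counted from the reactant at its lowest located minimum, by 4.2 kcal/mol; both barriers are in electronic energy in the gas phase.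

Finally, where does the step lead? The path ends with a reaction energy of -14.5 kcal/mol at ωB97M-V/def2-TZVP//B3LYP-D3(BJ)/def2-SVP in the gas phase, in electronic energy, between the minima at the two ends of the path. The calculation also reports a reaction energy of -15.4 kcal/mol at B3LYP-D3(BJ)/def2-SVP in the gas phase, in electronic energy, between the minima at the two ends of the path. Beside these stands a reaction energy of -15.7 kcal/mol at ωB97M-V/def2-TZVP//B3LYP-D3(BJ)/def2-SVP in the gas phase, in electronic energy, between the reactant and the product, each at its lowest located minimum. The blind forecast of -15.0 kcal/mol for the reaction energy in electronic energy between the reactant and the product, each at its lowest located minimum at ωB97M-V/def2-TZVP//B3LYP-D3(BJ)/def2-SVP in the gas phase was 0.7 kcal/mol too high, which counts as a hit.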